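Where on its path from reactants to product does the saddle point of the step `COC(=O)C[N+:7](=[CH2:1])[O-:6].NC(=O)[CH:9]=[CH2:3]>>COC(=O)C[N:7]1[CH2:1][CH2:3][C@@H:9](C(N)=O)[O:6]1` lie, and where does that place the step among its like?

Two bonds have to be made: C1-C3 forms between the two methylene ends, and O6-C9 forms between the nitrone oxygen and the substituted alkene carbon. C1-N7 drops to a single bond, and C3-C9 drops to a single bond. No atom leaves either molecule. The step drawn here, read from left to right, is a 1,3-dipolar cycloaddition of a nitrone to an alkene.

The nitrone `COC(=O)C[N+:7](=[CH2:1])[O-:6]` holds its three reacting atoms in a row, C1, N7 and O6. C1 is a methylene end with two hydrogens and no other substituent, and it is drawn double-bonded to N7. N7 bears the formal positive charge and O6 the formal negative charge. O6 has N7 as its sole neighbour. Beside C1 and O6, N7 carries a methylene group that leads on to a methyl ester, so the ester carbonyl carbon stands two bonds from N7.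

The alkene `NC(=O)[CH:9]=[CH2:3]` supplies C3 and C9. C3 is a second methylene end with two hydrogens. C9 bears one hydrogen and a primary amide group, attached through the amide carbonyl carbon, so that carbonyl carbon sits directly on a reacting atom. The amide nitrogen carries two hydrogens.

In the product `COC(=O)C[N:7]1[CH2:1][CH2:3][C@@H:9](C(N)=O)[O:6]1` a saturated five-membered ring has closed, running N7, C1, C3, C9, O6 and back to N7. C1 and C3 are now neighbouring methylene groups in that ring. N7 still carries its side chain with the ester group, and it is bonded to C1, O6 and the side chain methylene. C9 still carries its hydrogen and the amide group, and it is bonded to C3 and O6 as well, which makes it the one stereocentre of the product, with the configuration as drawn. The formal charges on N7 and O6 are gone, and the ester and amide groups stand unchanged on both sides of the arrow.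

The transition state is exo, with the amide carbonyl group s-cis to the reacting C3-C9 double bond, and at it the reacting atoms form a ring of five atoms.

Counted from the complex of the two partners, the energies are electronic, at B3LYP-D3(BJ)/def2-SVP in the gas phase; how far a bond has come is measured by the share made of its change in Wiberg bond order from end to end of the path. This step's barrier is 8.6 kcal/mol and its reaction energy -28.2 kcal/mol. The saddle point in numbers: C1-C3 2.08 Å (bond order 0.44) and O6-C9 2.26 Å (bond order 0.28). At the saddle point the two forming bonds have come 35% of their way on the mean; its class, 415 steps computed alike, has a median of 39%, with eight of ten from 30% to 42%: this step lies inside that span. Halved at the median of their reaction energies, -20.9 kcal/mol, these steps show a median of 37% at the saddle points of the more downhill half and of 41% in the other half: in this class the bonds have come less far at the saddle points of the more downhill steps; this step is of the more downhill half. Its class beside two others computed alike, in the order of their median reaction energies; each gives that median and the median of how far the bonds have come at the saddle points: a 1,3-dipolar cycloaddition of an azide to an alkyne, 145 steps: -66.6 kcal/mol, 22%; this step's class, 415 steps: -20.9 kcal/mol, 39%; a cheletropic loss of sulfur dioxide from a 3-sulfolene to a diene, 408 steps: +1.1 kcal/mol, 54%. Within 9 points of the median of this step's class: there lie eight of ten or more of its steps, and so much a next step of the class has to allow for; less far the more downhill that next step is. At the more reliable ωB97M-V/def2-TZVP the median reaction energy for the cheletropic loss of sulfur dioxide from a 3-sulfolene to a diene would be about +14 kcal/mol in place of +1.1 kcal/mol.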